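`O=C(C[C:3](=[O:5])[CH2:2][SiH3:1])C(F)(F)F>>O=C(C[C:3]([O:5][SiH3:1])=[CH2:2])C(F)(F)F`

`COC(=O)CC[C:3](=[O:5])[CH2:2][SiH3:1]>>COC(=O)CC[C:3]([O:5][SiH3:1])=[CH2:2]`

As drawn, from left to right, either reaction is a 1,3-shift of a silyl group from carbon to oxygen.

A single group separates the trifluoroacetyl member from the (methoxycarbonyl)methyl member: a trifluoroacetyl group in the one, a (methoxycarbonyl)methyl group in the other. Each reactant is a ketone whose carbonyl carbon C3 carries the oxygen O5 and two carbon arms. One arm is the methylene carbon C2, which bears the silyl group through Si1. The other arm is an unlabelled methylene carbon, and the varied group stands on it. That group sits on no atom that gains or loses a bond, and next to none: one methylene carbon lies between it and C3. In the trifluoroacetyl member, this methylene carbon is bonded directly to a second carbonyl carbon, which carries a trifluoromethyl group. In the (methoxycarbonyl)methyl member, it is bonded to another methylene carbon, which carries a methyl ester. In both reactions, Si1-O5 forms and Si1-C2 breaks, while C2-C3 rises to a double bond and C3-O5 drops to a single bond. Each product is a silyl enol ether: C3 holds a terminal methylene C2 by a double bond, and O5 links C3 to the silyl group. The varied group stands in each product as drawn in its reactant.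

No lower barrier is named where the two lie within 1.0 kcal/mol; all barriers here come from one level, B3LYP-D3(BJ)/def2-SVP, in the gas phase; both kinds of energy rest on the geometries computed at B3LYP-D3(BJ)/def2-SVP, and the harmonic frequencies are computed there too; the two barriers have the same kind of zero: the reactant at its lowest located minimum; 298.15 K and 1 atm, ideal gas, are the conditions of the free energies. In electronic energy, the trifluoroacetyl member has a barrier of 33.6 kcal/mol and the (methoxycarbonyl)methyl member one of 32.2 kcal/mol; the (methoxycarbonyl)methyl member's is the lower by 1.4 kcal/mol. For the trifluoroacetyl member the barrier in free energy is 33.4 kcal/mol, for the (methoxycarbonyl)methyl member it is 32.6 kcal/mol: 0.8 kcal/mol apart, and so too close to call. The change from electronic energy to free energy moves the trifluoroacetyl member's barrier by -0.2 kcal/mol and the (methoxycarbonyl)methyl member's by +0.4 kcal/mol; the gap between the two, counted as the (methoxycarbonyl)methyl member's barrier less the trifluoroacetyl member's, changes from -1.4 kcal/mol to -0.8 kcal/mol, by 0.6 kcal/mol. Taking the counted pairs of the class together, 196 pairs of 185 reactions, the same change of the kind of energy moves a barrier by 0.4 kcal/mol in the median and a pair's gap by 0.5 kcal/mol, sizes without sign; eight of ten gaps move by 0.9 kcal/mol or less; counted over the 127 pairs whose gap is called in electronic energy: the same order in free energy in 105, the other order in none, too close to call in 22; this pair is among those counted. Should a further pair of this class come up, the gap in free energy is estimated as the gap in electronic energy, plus or minus 0.9 kcal/mol in eight cases of ten; a barrier's own median move, 0.4 kcal/mol, does not exceed a gap's 0.5 kcal/mol; none of these numbers says how accurate the harmonic treatment is. This pair's gap moves by 0.6 kcal/mol, within the allowance of 0.9 kcal/mol; the (methoxycarbonyl)methyl member has the lower barrier in electronic energy; in free energy the two are too close to call.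

How often such an estimate holds was counted on some computed cases of the class; for further cases it may hold less often.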